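`C=C/[CH:6]=[N+:7](\C)[CH2-:4].CO[C:1]#[C:9]C>>C=C[C@@H:6]1[N:7](C)[CH2:4][C:1](OC)=[C:9]1C`

`C/[N+:7]([CH2-:4])=[CH:6]\C.CO[C:1]#[C:9]C>>CO[C:1]1=[C:9](C)[C@H:6](C)[N:7](C)[CH2:4]1`

The two reactions shown share their class: either one, taken from left to right as drawn, is a 1,3-dipolar cycloaddition of an azomethine ylide to an alkyne.

One swap separates the two: the group on C6 is vinyl in the vinyl member and methyl in the methyl member. Left-hand side, in both members: two separate molecules. One is the azomethine ylide, with a double bond between C6 and N7, a positive formal charge on N7 and a negative one on C4, its methylene end. The other is the alkyne, with C1 and C9 joined by a triple bond, a methoxy group on C1 and a methyl group on C9. Right-hand side, in both members: one neutral molecule, built on a five-membered ring that runs C6, N7, C4, C1, C9. Two bonds are new there: C6-C9 and C4-C1. C6-N7 drops to a single bond, and C9-C1 drops to a double bond. The formal charges on N7 and C4 are gone. The changed group sits directly on C6, an atom whose bonds change, on both sides of each reaction. On the left, C6 is the carbon end of the double bond to N7; on the right, it is the ring carbon bonded to N7 and C9.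

Lower means more negative or less positive, and a lower member is named only where the two differ by more than 1.0 kcal/mol; both reaction energies are defined alike: the difference between the separate, relaxed molecules of the two sides, with the left-hand side subtracted; neither the kind of energy nor the medium changes: each number is an electronic reaction energy in the gas phase; reactants and products keep the structures optimised at B3LYP-D3(BJ)/def2-SVP, at whichever level their energy is computed.

The vinyl member's reaction energy at M06-2X/def2-TZVP amounts to -83.0 kcal/mol, the methyl member's to -92.9 kcal/mol; the difference comes to 9.9 kcal/mol, and the lower value belongs to the methyl member.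

Taken at ωB97M-V/def2-TZVP, the reaction energy is -90.8 kcal/mol in the vinyl member's case and -98.9 kcal/mol in the methyl member's; the difference comes to 8.1 kcal/mol, and the lower value belongs to the methyl member.

On paper, the methyl member's reaction forwards and the vinyl member's backwards add up to an exchange, whose energy is the methyl member's reaction energy less the vinyl member's.

On going from M06-2X/def2-TZVP to ωB97M-V/def2-TZVP the reaction energy of the vinyl member shifts by -7.8 kcal/mol, the one of the methyl member by -6.0 kcal/mol; that takes the difference from -9.9 kcal/mol to -8.1 kcal/mol: a change of 1.8 kcal/mol.

For 876 counted pairs from 582 reactions of the class, the median shift of a reaction energy is 5.6 kcal/mol in size, the median change of a difference 0.4 kcal/mol; eight in ten differences change by 0.9 kcal/mol or less; a lower member is named at M06-2X/def2-TZVP in 762 pairs; at ωB97M-V/def2-TZVP that member stays lower in 750, gives way in none, and the call is too close in 12; this pair was itself counted for the class.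

Given a further pair from this class, no correction is applied: the difference at M06-2X/def2-TZVP is taken over at ωB97M-V/def2-TZVP, and eight times out of ten that misses by 0.9 kcal/mol or less; the ranking is kept in 750 of 762 ranked pairs; one reaction energy alone shifts by 5.6 kcal/mol in the median, at least double the 0.4 kcal/mol of a difference; the accuracy of either level is not what these counts test.

Held against that rule, this pair's difference changes by 1.8 kcal/mol, outside the rule's 0.9 kcal/mol; the methyl member stays the lower member, at M06-2X/def2-TZVP and at ωB97M-V/def2-TZVP.

How often such an estimate holds was counted on some computed cases of the class; for further cases it may hold less often.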